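`COCC[S:1]C.COC(=O)[CH2:7][Br:3]`

What do you see on the reacting atoms as drawn? S1 carries a methyl group and a methoxyethyl chain, and it has two carbon neighbours. C7 is a methylene carbon that stands between the ester group and Br3. Here is the reaction: `COCC[S:1]C.COC(=O)[CH2:7][Br:3]>>COCC[S@@+:1](C)[CH2:7]C(=O)OC.[Br-:3]`. Read it from left to right and you can name the changes: S1-C7 forms and C7-Br3 breaks. Both reactants are neutral, and on the right you have a cation with three carbon neighbours on S1, beside a free bromide anion.

The step drawn here, read from left to right, is a bimolecular alkylation of a sulfide by an alkyl halide to a sulfonium salt.

Now, what could you forecast from the structures alone? One would expect the sulfur to attack C7 from the side opposite Br3. The forecaster reasoned that the ester carbonyl next to C7 and bromide as a good leaving group should keep the barrier down. It expected C7-Br3 to change before S1-C7, since the carbonyl and the leaving group should favour a stretched bond to bromine at the saddle point. The forecaster reasoned that charge being created would push the transition state past the midpoint, but that a well-activated carbon would keep the structure close to balanced, so the transition state should be central. The whole change should run in one stage with no intermediate.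

Now for the calculation: energies are given in electronic energy at B3LYP-D3(BJ)/ma-def2-SVP (with p functions on hydrogen) in a conductor-like polarizable continuum model of acetonitrile, unless something else is named, and a barrier is counted from the complex of the two partners; the geometries were optimised in that medium too. By bond order is meant the Wiberg bond order in the IAO basis.

Take the distances around C7 on the way up: 27% into the stretch of the path in which the bonds change, the electronic energy at B3LYP-D3(BJ)/ma-def2-SVP (with p functions on hydrogen) in a conductor-like polarizable continuum model of acetonitrile stands at 9.3 kcal/mol above the complex of the two partners; S1-C7 is 2.66 Å long (bond order 0.19), C7-Br3 is 2.29 Å long (0.68).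

Where does the transition state lie? The transition state lies at 48% of the stretch of the path in which the bonds change. The climb comes out as a barrier in electronic energy above the complex of the two partners at B3LYP-D3(BJ)/ma-def2-SVP (with p functions on hydrogen) in a conductor-like polarizable continuum model of acetonitrile that comes to 11.9 kcal/mol. Beside it stands a barrier in electronic energy above the complex of the two partners at ωB97M-V/def2-TZVP//B3LYP-D3(BJ)/ma-def2-SVP (with p functions on hydrogen) in a conductor-like polarizable continuum model of acetonitrile that comes to 18.7 kcal/mol. On the height, the blind forecast of 17.0 kcal/mol for the barrier in electronic energy above the complex of the two partners at B3LYP-D3(BJ)/ma-def2-SVP (with p functions on hydrogen) in a conductor-like polarizable continuum model of acetonitrile came out 5.1 kcal/mol too high. As for the place of the saddle point, the blind forecast that the transition state would be central holds: judged by how far the bond changes have come, the transition state is central.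

And the two bonds, do they change together or one after the other? C7-Br3 reaches half of its change at 45% of the stretch of the path in which the bonds change, and S1-C7 reaches half of its change at 55% of that stretch. On the sequence: the blind forecast that C7-Br3 would change before S1-C7 along the path has the numbers leaning in its favour: they put C7-Br3 ahead, though not by enough on every measure for a firm call. The forecast that the path would run in one stage holds: along the path the bonds change in one stage.

Look once more at S1-C7 and C7-Br3: 49% into the stretch of the path in which the bonds change, the electronic energy at B3LYP-D3(BJ)/ma-def2-SVP (with p functions on hydrogen) in a conductor-like polarizable continuum model of acetonitrile stands at 12.0 kcal/mol above the complex of the two partners; S1-C7 is 2.43 Å long (bond order 0.41), C7-Br3 is 2.51 Å long (0.43).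

The point at 49% of that stretch is not the path's end: its energy stands 18.7 kcal/mol above the minimum at the product end of the path. The calculation finds a reaction energy of -6.7 kcal/mol in electronic energy between the minima at the two ends of the path at B3LYP-D3(BJ)/ma-def2-SVP (with p functions on hydrogen) in a conductor-like polarizable continuum model of acetonitrile.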